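Notes to self on the azide plus vinyl ether cycloaddition, `N#CC[N:3]=[N+:9]=[N-:4].CC(C)O[CH:8]=[CH2:5]>>CC(C)O[C@H:8]1[N:3](CC#N)[N:9]=[N:4][CH2:5]1`.

Start with what sits where. In the azide `N#CC[N:3]=[N+:9]=[N-:4]` the three nitrogens run N3, N9, N4. N3 carries the methylene group that leads to the cyano group, N9 is the middle nitrogen with the formal positive charge, and N4 is the free end with the formal negative charge. In the vinyl ether `CC(C)O[CH:8]=[CH2:5]` C8 is the alkene carbon that carries the isopropoxy oxygen, and C5 is the unsubstituted methylene end.

The product `CC(C)O[C@H:8]1[N:3](CC#N)[N:9]=[N:4][CH2:5]1` has a five-membered ring holding all three nitrogens and both alkene carbons. Two bonds form: N3-C8 is a new bond, and N4-C5 is a new bond. So the substituted nitrogen ends up next to the oxygen-bearing carbon, and the free nitrogen end is joined to the methylene end. As drawn, C8-C5 drops to a single bond and N3-N9 drops to a single bond. At the transition state the reacting atoms form a ring of five atoms.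

Questions to carry along the path. Do the two new bonds close in step, or does one run in front of the other? Where on the path is the top? How high is it?

Conventions, so I do not mix things up afterwards: unless something else is named, an energy here is an electronic energy at B3LYP-D3(BJ)/def2-SVP in the gas phase, and a barrier is counted from the complex of the two partners; bond orders are Wiberg bond orders in the IAO basis.

Now walk from the reactant end. The thing to look at on the way up is the pair of nitrogen-carbon distances, one at each end of the azide, and what bond order each contact carries. In the calculation, 26% into the stretch of the path in which the bonds change, the electronic energy at B3LYP-D3(BJ)/def2-SVP in the gas phase stands at 16.9 kcal/mol above the complex of the two partners; N3-C8 is 2.45 Å long (bond order 0.13), N4-C5 is 2.21 Å long (0.26).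

Next question: where is the top? On the computed path the transition state comes at 39% of the stretch of the path in which the bonds change.

Then look again at the same two contacts on the product side of the top, beside the energy there. Here, 52% into the stretch of the path in which the bonds change, the electronic energy at B3LYP-D3(BJ)/def2-SVP in the gas phase stands at 16.0 kcal/mol above the complex of the two partners; N3-C8 is 2.22 Å long (bond order 0.34), N4-C5 is 1.81 Å long (0.67).

That leaves the question of sequence for the two ring-closing bonds. Over the whole stretch, along the path N3-C8 lags behind N4-C5.

Is there any stop on the way between the two closures? The profile says that the path has a single stage.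

Last, the height. The climb on the path itself comes out as an 18.3 kcal/mol barrier in electronic energy above the complex of the two partners at B3LYP-D3(BJ)/def2-SVP in the gas phase. Single points on the same geometries give a 23.5 kcal/mol barrier in electronic energy above the complex of the two partners at ωB97M-V/def2-TZVP//B3LYP-D3(BJ)/def2-SVP in the gas phase.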